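`C[C:7](C)=[NH:9].N/[N:3]=[CH:6]\O`

What sits on the reacting atoms? C7 carries two methyl groups and a double bond to N9, and N9 carries one hydrogen. In the partner, C6 carries a hydroxyl group and a hydrogen, and its double bond runs to N3, which carries an amino group. The reaction as drawn is `C[C:7](C)=[NH:9].N/[N:3]=[CH:6]\O>>C[C:7]1(C)[NH:9][CH:6](O)[N:3]1N`. C7-N3 and N9-C6 are the new bonds. C7-N9 drops to a single bond, and C6-N3 drops to a single bond. The product as drawn holds a four-membered ring.

The forecaster reasoned that closing two such double bonds at one stroke should be disfavoured. It expected one nitrogen to attack one carbon first, and the second bond was expected to close through the same transition state region. The forecaster argued that the amino group next to N3 would raise the nucleophilicity of N3. It judged C7 a natural electrophile. The forecaster thought that the hydroxyl group on C6 would make C6 a poor electrophile. One would therefore expect C7-N3 to change before N9-C6. The forecaster pictured two stages within one transition state. That transition state should sit midway between the complex and the ring. The forecaster expected forming the ring and twisting both partners to cost energy, and charge separation should add to that cost.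

Throughout, the level is B3LYP-D3(BJ)/def2-SVP in the gas phase and the energies are given in electronic energy, unless something else is named; a barrier is counted from the complex of the two partners. Bond orders are Wiberg bond orders in the IAO basis.

Where on the path does the saddle point stand? The transition state comes at 35% of the stretch of the path in which the bonds change. How long are C7-N3 and N9-C6 there? 35% into the stretch of the path in which the bonds change, the electronic energy at B3LYP-D3(BJ)/def2-SVP in the gas phase stands at 67.3 kcal/mol above the complex of the two partners; C7-N3 is 2.20 Å long (bond order 0.28), N9-C6 is 1.83 Å long (0.50). The blind forecast that the transition state would be central does not hold: judged by how far the bond changes have come, the transition state is early.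

How high does the climb go? The calculation gives a 67.3 kcal/mol barrier in electronic energy above the complex of the two partners at B3LYP-D3(BJ)/def2-SVP in the gas phase. Beside it stands a 64.3 kcal/mol barrier in electronic energy above the complex of the two partners at ωB97M-V/def2-TZVP//B3LYP-D3(BJ)/def2-SVP in the gas phase. Concerning the height, the blind forecast of 34.0 kcal/mol for the barrier in electronic energy above the complex of the two partners at B3LYP-D3(BJ)/def2-SVP in the gas phase came out 33.3 kcal/mol too low.

Which of C7-N3 and N9-C6 has moved further at the saddle point? N9-C6 is further along than C7-N3 at the transition state. Do the two bonds change in separate stages? The blind forecast that the path would run in two stages does not hold: along the path the bonds change in one stage. Where does each bond reach the midpoint of its change? C7-N3 reaches half of its change at 45% of the stretch of the path in which the bonds change, and N9-C6 reaches half of its change at 35% of that stretch. Which of them can be called the leader, then? The blind forecast that C7-N3 would change before N9-C6 along the path has the numbers leaning against it: they put N9-C6 ahead, though not by enough on every measure for a firm call.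

How long are C7-N3 and N9-C6 near the close of the stretch? 98% into the stretch of the path in which the bonds change, the electronic energy at B3LYP-D3(BJ)/def2-SVP in the gas phase stands at 29.9 kcal/mol above the complex of the two partners; C7-N3 is 1.62 Å long (bond order 0.88), N9-C6 is 1.47 Å long (0.96). At 98% of that stretch the path is not yet at its end: the energy there lies 16.4 kcal/mol above the minimum at the product end of the path. The step carries a reaction energy in electronic energy between the minima at the two ends of the path at B3LYP-D3(BJ)/def2-SVP in the gas phase that comes to 13.5 kcal/mol.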